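When `C=C/C=C/[N+](=O)[O-]` adds across the carbonyl group of `O=CC1CC1`, which end of the diene takes the oxygen, and what does the choice between exo and endo count for beside that?

The labelled partners are `O=[N+]([O-])/[CH:2]=[CH:4]/[CH:5]=[CH2:3]` and `C1CC1[CH:6]=[O:1]`. C2 carries the nitro group, C3 is the methylene end of the diene, C6 is the carbonyl carbon bearing the cyclopropyl ring, and O1 is the carbonyl oxygen.

The fork has two sides, named meta and ortho. On the meta side the new bonds are C3-C6 and C2-O1, as in `O=[N+]([O-])/[CH:2]=[CH:4]/[CH:5]=[CH2:3].C1CC1[CH:6]=[O:1]>>O=[N+]([O-])[C@@H:2]1[CH:4]=[CH:5][CH2:3][C@@H:6](C2CC2)[O:1]1`, and O1 bonds to the carbon that holds the nitro group. On the ortho side the new bonds are C2-C6 and C3-O1, as in `O=[N+]([O-])/[CH:2]=[CH:4]/[CH:5]=[CH2:3].C1CC1[CH:6]=[O:1]>>O=[N+]([O-])[C@@H:2]1[CH:4]=[CH:5][CH2:3][O:1][C@H:6]1C1CC1`, and O1 bonds to the methylene end. On both sides C4-C5 rises to a double bond and C6-O1 drops to a single bond. C2-C4 and C3-C5 drop to a single bond as well.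

Each side splits again by name, exo and endo. The products, in that order, are `O=[N+]([O-])[C@@H]1C=CC[C@@H](C2CC2)O1` and `O=[N+]([O-])[C@H]1C=CC[C@@H](C2CC2)O1` on the meta side, and `O=[N+]([O-])[C@@H]1C=CCO[C@H]1C1CC1` and `O=[N+]([O-])[C@@H]1C=CCO[C@@H]1C1CC1` on the ortho side. Within each pair the two products differ in configuration at one ring carbon. In all four paths the reacting atoms form a ring of six atoms at the transition state.

Three questions stand open. How far have the two new bonds come at each transition state? How high is each barrier? Do the reaction energies go along with the barriers?

For the first question, by bond order is meant the Wiberg bond order in the IAO basis, at B3LYP-D3(BJ)/def2-SVP. Take the exo meta path. There C3-C6 has covered 48% of the way to its product bond order at the transition state of the exo meta path, and C2-O1 has covered 38% of the way to its product bond order. That structure has a synchronicity of 0.89 at the transition state of the exo meta path.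

The endo meta path comes next. Here C3-C6 has covered 49% of the way to its product bond order at the transition state of the endo meta path, and C2-O1 has covered 37% of the way to its product bond order. Its saddle point has a synchronicity of 0.86 at the transition state of the endo meta path.

Turning to the ortho side, with its other pair of new bonds, C2-C6 has covered 38% of the way to its product bond order at the transition state of the exo ortho path, and C3-O1 has covered 46% of the way to its product bond order. This structure shows a synchronicity of 0.91 at the transition state of the exo ortho path.

On the remaining path, C2-C6 has covered 40% of the way to its product bond order at the transition state of the endo ortho path, and C3-O1 has covered 46% of the way to its product bond order. The optimised structure has a synchronicity of 0.93 at the transition state of the endo ortho path. As for the place of the saddle point along each path, the transition state is central in all four paths.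

The second question brings in energies: unless something else is named, an energy here is an electronic energy at ωB97M-V/def2-TZVP on geometries from B3LYP-D3(BJ)/def2-SVP in the gas phase, and a barrier is counted from the separated molecules. As computed, in rising order of the barrier in electronic energy above the separated molecules at ωB97M-V/def2-TZVP//B3LYP-D3(BJ)/def2-SVP in the gas phase: the exo ortho path, 25.2 kcal/mol, and the endo ortho path, 25.5 kcal/mol, about the same; the endo meta path, 30.7 kcal/mol; the exo meta path, 32.0 kcal/mol.

Within the ortho pair, the barrier in electronic energy above the separated molecules at ωB97M-V/def2-TZVP//B3LYP-D3(BJ)/def2-SVP in the gas phase of the exo ortho path and that of the endo ortho path lie 0.3 kcal/mol apart, which counts as about the same. The exo ortho path and the endo ortho path lie too close to name a winner.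

Across the fork, the barrier in electronic energy above the separated molecules at ωB97M-V/def2-TZVP//B3LYP-D3(BJ)/def2-SVP in the gas phase of the exo ortho path lies 5.5 kcal/mol below that of the endo meta path. Between the two exo paths, the barrier in electronic energy above the separated molecules at ωB97M-V/def2-TZVP//B3LYP-D3(BJ)/def2-SVP in the gas phase of the exo ortho path lies 6.8 kcal/mol below that of the exo meta path. The computed series spans a range of 6.8 kcal/mol between the lowest and the highest value of the barrier in electronic energy above the separated molecules at ωB97M-V/def2-TZVP//B3LYP-D3(BJ)/def2-SVP in the gas phase in the series.

The third question turns to the products. In the calculation, in rising order of the reaction energy in electronic energy between the separate, relaxed molecules of the two sides at ωB97M-V/def2-TZVP//B3LYP-D3(BJ)/def2-SVP in the gas phase: the exo meta path, -29.2 kcal/mol; the endo meta path, -25.9 kcal/mol; the exo ortho path, -24.3 kcal/mol, and the endo ortho path, -24.2 kcal/mol, about the same.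

Does the reaction energy go along with the barrier here?

Among the four paths, in every pair that differs in both, the lower barrier in electronic energy above the separated molecules at ωB97M-V/def2-TZVP//B3LYP-D3(BJ)/def2-SVP in the gas phase goes with the higher reaction energy between the separate, relaxed molecules of the two sides.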